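Which of the two new bonds in this ring has come further at the transition state? Here is the step as we draw it on the board: `C[C:9](C#N)=[N+:5]=[N-:1].COC[N:7]=[CH2:6]>>COC[N:7]1[N:1]=[N:5][C@@:9](C)(C#N)[CH2:6]1`. As drawn, from left to right, this step is a 1,3-dipolar cycloaddition of a diazo compound to an imine. Partner A is `C[C:9](C#N)=[N+:5]=[N-:1]`, which bears N1, N5 and C9, and partner B is `[CH2:6]=[N:7]COC`, which bears C6 and N7.

Let us read the atoms. In partner A, C9 carries a methyl group and a cyano group and is joined to N5, which carries the terminal N1. In partner B, C6 is a methylene end, and N7 carries the methoxymethyl group. Two bonds form, C9-C6 and N1-N7, and they close a five-membered ring. C9-N5 drops to a single bond, and C6-N7 drops to a single bond as well. What do we need to ask? How long are the new bonds at the saddle point, which partner gives electrons, and what does it cost to bend each partner into shape?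

Let us fix our terms: by bond order is meant the Wiberg bond order in the IAO basis, by charge the IAO charge, at B3LYP-D3(BJ)/def2-SVP. At the saddle point we find lengths of 2.10 Å for C9-C6 and 2.16 Å for N1-N7 at the transition state. Compare the finished ring, with C9-C6 measuring 1.54 Å at the product end of the path and N1-N7 measuring 1.36 Å. Turning to bond orders, the bond order of C9-C6 at the transition state, 0.42, is larger than that of N1-N7, 0.32. Counted as progress, C9-C6 stands at 44% of its change in bond order at the transition state, and N1-N7 stands at 28% of its change in bond order. At the transition state, C9-C6 is further along than N1-N7. On the position of this point, the transition state is early, and the path runs in one stage.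

Which partner gives electrons? Here partner A has given up 0.10 e of charge at the transition state, and partner B has taken up 0.10 e of charge at the transition state.

Now for the height of the climb. The setting, unless another is named: electronic energy, ωB97M-V/def2-TZVP//B3LYP-D3(BJ)/def2-SVP, the gas phase, with a barrier measured from the separated molecules. The calculation gives a 15.7 kcal/mol barrier in electronic energy above the separated molecules at ωB97M-V/def2-TZVP//B3LYP-D3(BJ)/def2-SVP in the gas phase. What does bending each partner into shape cost? The electronic distortion energy of partner A at B3LYP-D3(BJ)/def2-SVP in the gas phase, 23.6 kcal/mol, is larger than that of partner B, 10.6 kcal/mol. Writing the balance on the board, the 23.6 kcal/mol of electronic energy to distort partner A, the 10.6 kcal/mol of electronic energy to distort partner B and the electronic interaction energy of -21.1 kcal/mol between them add up to the barrier of 13.1 kcal/mol in electronic energy above the separated molecules at B3LYP-D3(BJ)/def2-SVP in the gas phase. And where does the step end? We arrive at a reaction energy of -31.0 kcal/mol in electronic energy between the separate, relaxed molecules of the two sides at ωB97M-V/def2-TZVP//B3LYP-D3(BJ)/def2-SVP in the gas phase.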